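Let us read the board: `COc1ccccc1[C:5]1=[C:6](Cl)[CH2:7][C:2](=[O:4])[CH2:9]1>>COc1ccccc1[C:5]([C:6](Cl)=[CH2:7])=[CH2:9].[C-:2]#[O+:4]`. The reactant holds a five-membered ring. Its carbonyl carbon C2 carries O4 and has a methylene neighbour on each side, C7 and C9. Next to C7 stands C6, which bears the chlorine. Next to C9 stands C5, which bears an aryl ring with a methoxy group in the ortho position. C5 and C6 share the ring double bond. On the right of the arrow we see carbon monoxide and an open chain, so we can tick off the changes. C7-C2 and C9-C2 break. C7-C6 rises to a double bond, C5-C9 rises to a double bond, and C6-C5 drops to a single bond.

The step drawn here, read from left to right, is a cheletropic loss of carbon monoxide from a cyclic ketone to a diene.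

Now we try to reason from the drawing alone, as a forecaster did. The forecaster reasoned that both carbon-carbon single bonds would be stretched a long way before the new double bonds and the triple bond of carbon monoxide paid anything back. It reasoned that the carbonyl carbon would have to rehybridize. The aryl group and the chlorine were expected to help by conjugating with the emerging diene. The forecaster argued that the reaction should cost electronic energy, with two single bonds traded for one new double bond and a stronger carbon-oxygen bond. The conjugated diene was expected to reduce that cost.

We need a convention on the board: barriers are counted from the reactant at its lowest located minimum; unless something else is named they are given in electronic energy, in the gas phase, at ωB97M-V/def2-TZVP//B3LYP-D3(BJ)/def2-SVP. The height of the saddle point comes out as a barrier of 58.2 kcal/mol in electronic energy above the reactant at its lowest located minimum at ωB97M-V/def2-TZVP//B3LYP-D3(BJ)/def2-SVP in the gas phase. The blind forecast of 47.0 kcal/mol for the barrier in electronic energy above the reactant at its lowest located minimum at ωB97M-V/def2-TZVP//B3LYP-D3(BJ)/def2-SVP in the gas phase lies 11.2 kcal/mol under the calculated value.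

Zero-point energy comes next, and with it we stand at a barrier of 55.5 kcal/mol in electronic energy with zero-point energy above the reactant at its lowest located minimum at ωB97M-V/def2-TZVP//B3LYP-D3(BJ)/def2-SVP in the gas phase. The enthalpy of activation is the difference in enthalpy between the saddle point and the reactant: the electronic energy difference plus the zero-point and thermal terms, before any entropy term enters. For this step that quantity is a barrier of 55.9 kcal/mol in enthalpy above the reactant at its lowest located minimum at ωB97M-V/def2-TZVP//B3LYP-D3(BJ)/def2-SVP in the gas phase. Free energy enters the board as a barrier of 55.1 kcal/mol in free energy (harmonic, 1 atm) above the reactant at its lowest located minimum at ωB97M-V/def2-TZVP//B3LYP-D3(BJ)/def2-SVP in the gas phase. The low modes get their own treatment in a barrier of 55.3 kcal/mol in free energy (low modes after Grimme, 1 atm) above the reactant at its lowest located minimum at ωB97M-V/def2-TZVP//B3LYP-D3(BJ)/def2-SVP in the gas phase. The standard state comes last, with a barrier of 55.1 kcal/mol in free energy (harmonic, 1 M) above the reactant at its lowest located minimum at ωB97M-V/def2-TZVP//B3LYP-D3(BJ)/def2-SVP in the gas phase. Its partner entry is a barrier of 55.3 kcal/mol in free energy (low modes after Grimme, 1 M) above the reactant at its lowest located minimum at ωB97M-V/def2-TZVP//B3LYP-D3(BJ)/def2-SVP in the gas phase.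

Now we turn to where the step leads. The path ends with a 24.6 kcal/mol reaction energy in electronic energy between the minima at the two ends of the path at ωB97M-V/def2-TZVP//B3LYP-D3(BJ)/def2-SVP in the gas phase. The geometry method shows a 28.7 kcal/mol reaction energy in electronic energy between the minima at the two ends of the path at B3LYP-D3(BJ)/def2-SVP in the gas phase. The products, once apart, come to a 26.8 kcal/mol reaction energy in electronic energy between the separate, relaxed molecules of the two sides at ωB97M-V/def2-TZVP//B3LYP-D3(BJ)/def2-SVP in the gas phase. As for what the step costs overall, the blind forecast of 8.0 kcal/mol for the reaction energy in electronic energy between the separate, relaxed molecules of the two sides at ωB97M-V/def2-TZVP//B3LYP-D3(BJ)/def2-SVP in the gas phase lies 18.8 kcal/mol under the calculated value.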